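Notes to self on the fragmentation of `C=C(C)CNC(C)=O`, labelled `C=[C:7](C)[CH2:3][NH:4][C:2](C)=O`.

Start with what sits where. C7 is the inner alkene carbon: it carries a methyl group and a terminal methylene, and it is bonded to the methylene carbon C3. C3 is bonded to N4, which bears one hydrogen. N4 is bonded to the carbonyl carbon C2, and C2 carries a methyl group and the oxygen. The chain of reacting atoms therefore reads C7, C3, N4, C2.

The products are `[CH2:3]=[NH:4]` and `C=[C:7](C)[C:2](C)=O`. To get there, C3-C7 breaks and N4-C2 breaks, so the two middle atoms leave as one fragment. C3-N4 rises to a double bond in that fragment. The two outer atoms of the chain join up: C2-C7 forms, which puts the acetyl group directly on the alkene carbon. At the saddle point the reacting atoms form a ring of four atoms, C7, C3, N4 and C2.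

The saddle point and the minima on both sides of it were optimised at B3LYP-D3(BJ)/def2-SVP in the gas phase; every other level here is a single point on those geometries.

Questions for this page. How high is the barrier for swapping two single bonds across that four-atom ring? What does the reaction energy come to? How does the number differ from one level to another?

Convention before any energy: unless something else is named, an energy here is an electronic energy at B3LYP-D3(BJ)/def2-SVP in the gas phase, and a barrier is counted from the minimum at the reactant end of the path.

At the geometry's own level the step has a barrier in electronic energy above the minimum at the reactant end of the path at B3LYP-D3(BJ)/def2-SVP in the gas phase that comes to 98.4 kcal/mol. Between the two ends, the calculation finds a reaction energy in electronic energy between the minima at the two ends of the path at B3LYP-D3(BJ)/def2-SVP in the gas phase that comes to 32.5 kcal/mol.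

Next level by name. The single points yield a barrier in electronic energy above the minimum at the reactant end of the path at M06-2X/def2-TZVP//B3LYP-D3(BJ)/def2-SVP in the gas phase that comes to 99.3 kcal/mol. As for the shift, set against B3LYP-D3(BJ)/def2-SVP, M06-2X/def2-TZVP//B3LYP-D3(BJ)/def2-SVP moves the barrier, counted from the minimum at the reactant end of the path, by 0.9 kcal/mol, which counts as about the same, both in electronic energy in the gas phase. For the two ends of the path I note a reaction energy in electronic energy between the minima at the two ends of the path at M06-2X/def2-TZVP//B3LYP-D3(BJ)/def2-SVP in the gas phase that comes to 32.4 kcal/mol.

Third level. Here the step shows a barrier in electronic energy above the minimum at the reactant end of the path at ωB97M-V/def2-TZVP//B3LYP-D3(BJ)/def2-SVP in the gas phase that comes to 99.7 kcal/mol. It comes with a reaction energy in electronic energy between the minima at the two ends of the path at ωB97M-V/def2-TZVP//B3LYP-D3(BJ)/def2-SVP in the gas phase that comes to 31.5 kcal/mol. For the barrier, set against B3LYP-D3(BJ)/def2-SVP, ωB97M-V/def2-TZVP//B3LYP-D3(BJ)/def2-SVP raises the barrier, counted from the minimum at the reactant end of the path, by 1.3 kcal/mol, both in electronic energy in the gas phase.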